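What can be claimed before any energy is named? Only what the drawing holds: `[CH2:2]=[N+:7]=[N-:8].O=[N+]([O-])c1cccc(C[C:3]#[CH:4])c1>>O=[N+]([O-])c1cccc(C[C:3]2=[CH:4][CH2:2][N:7]=[N:8]2)c1`. C2 carries two hydrogens and is bonded to N7, and N7 is bonded to N8, the end of that chain. On the other partner, C4 carries one hydrogen, while C3 carries a methylene group. That methylene group joins a benzene ring, and a nitro group stands meta to it on the ring. The reacting carbons of the triple bond therefore have a hydrogen on one side and the methylene group on the other.

The step drawn here, read from left to right, is a 1,3-dipolar cycloaddition of a diazo compound to an alkyne. Two bonds must form, C2-C4 and N8-C3. C2-N7 drops to a single bond, and C4-C3, triple on the left, is drawn double on the right. The product holds a ring of five atoms: C3, C4, C2, N7 and N8. At the saddle point the reacting atoms form a ring of five atoms.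

The saddle point and the minima on both sides were optimised at B3LYP-D3(BJ)/def2-SVP, and every other level is a single point on those geometries. How high is the barrier, and what has to be asked of that figure? Here the level is B3LYP-D3(BJ)/def2-SVP in the gas phase, energies are told in electronic energy and a barrier is measured from the separated molecules, save where something else is named. The calculation finds a 12.4 kcal/mol barrier in electronic energy above the separated molecules at B3LYP-D3(BJ)/def2-SVP in the gas phase.

What does another basis set bring on these structures? One single point brings a 10.7 kcal/mol barrier in electronic energy above the separated molecules at B3LYP-D3(BJ)/6-31G(d)//B3LYP-D3(BJ)/def2-SVP in the gas phase. A second brings a 14.4 kcal/mol barrier in electronic energy above the separated molecules at B3LYP-D3(BJ)/def2-TZVP//B3LYP-D3(BJ)/def2-SVP in the gas phase. And what of the two remaining levels? The third single point brings a 13.8 kcal/mol barrier in electronic energy above the separated molecules at M06-2X/6-31G(d)//B3LYP-D3(BJ)/def2-SVP in the gas phase. The fourth brings a 17.1 kcal/mol barrier in electronic energy above the separated molecules at M06-2X/def2-TZVP//B3LYP-D3(BJ)/def2-SVP in the gas phase.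

What separates the two sides of the step? The geometry's own level has a -56.7 kcal/mol reaction energy in electronic energy between the separate, relaxed molecules of the two sides at B3LYP-D3(BJ)/def2-SVP in the gas phase. The first single point has a -61.0 kcal/mol reaction energy in electronic energy between the separate, relaxed molecules of the two sides at B3LYP-D3(BJ)/6-31G(d)//B3LYP-D3(BJ)/def2-SVP in the gas phase. The second has a -51.6 kcal/mol reaction energy in electronic energy between the separate, relaxed molecules of the two sides at B3LYP-D3(BJ)/def2-TZVP//B3LYP-D3(BJ)/def2-SVP in the gas phase. The third has a -61.9 kcal/mol reaction energy in electronic energy between the separate, relaxed molecules of the two sides at M06-2X/6-31G(d)//B3LYP-D3(BJ)/def2-SVP in the gas phase. The fourth has a -53.5 kcal/mol reaction energy in electronic energy between the separate, relaxed molecules of the two sides at M06-2X/def2-TZVP//B3LYP-D3(BJ)/def2-SVP in the gas phase.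

How far does each barrier stand from the one at the geometry's own level? Taking the levels in the same sequence, in electronic energy in the gas phase, the change from B3LYP-D3(BJ)/def2-SVP to B3LYP-D3(BJ)/6-31G(d)//B3LYP-D3(BJ)/def2-SVP lowers the barrier, counted from the separated molecules, by 1.7 kcal/mol. For the second single point, in electronic energy in the gas phase, the change from B3LYP-D3(BJ)/def2-SVP to B3LYP-D3(BJ)/def2-TZVP//B3LYP-D3(BJ)/def2-SVP raises the barrier, counted from the separated molecules, by 2.0 kcal/mol. For the third, in electronic energy in the gas phase, the change from B3LYP-D3(BJ)/def2-SVP to M06-2X/6-31G(d)//B3LYP-D3(BJ)/def2-SVP raises the barrier, counted from the separated molecules, by 1.4 kcal/mol. And for the fourth, in electronic energy in the gas phase, the change from B3LYP-D3(BJ)/def2-SVP to M06-2X/def2-TZVP//B3LYP-D3(BJ)/def2-SVP raises the barrier, counted from the separated molecules, by 4.7 kcal/mol.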